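Two bonds have to break in `Clc1ccc([C:4]2=[C:2](Cl)[C:7](=[O:9])[C:5](=[O:6])[O:10]2)cc1>>[O+:6]#[C-:5].Clc1ccc([C:4](=[O:10])[C:2](Cl)=[C:7]=[O:9])cc1`: O10-C5 and C5-C7. Nothing has to form between atoms that start apart: every other bonded pair in the products is already bonded in the reactant.

Start with the reactant. It is a five-membered ring of C4, C2, C7, C5 and O10. C4 carries the para-chlorophenyl group and is double-bonded to C2. C2 carries a chlorine. C7 is a ketone carbon with O9. C5 is a carbonyl carbon with O6, and it is also bonded to the ring oxygen O10 and to C7. Both breaking bonds meet at C5, and that is the thing to notice. Cut them and C5 leaves with O6 alone, as carbon monoxide, `[C-:5]#[O+:6]`. On that fragment, C5-O6 is drawn double in the reactant and triple in the product, with the formal charges that carbon monoxide is drawn with.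

What stays behind is an open chain: O10, C4, C2, C7, O9. Walk along it and repair the valences. O10 has one neighbour left, C4, and O10-C4 rises to a double bond. C2-C4 drops to a single bond. C7-C2 rises to a double bond. C7 now stands between C2 and O9, with a double bond on each side. That gives the ketene `[O:9]=[C:7]=[C:2](Cl)[C:4](=[O:10])c1ccc(Cl)cc1`: an aryl ketone at C4, the chlorine still on C2, and the ketene unit running C2, C7, O9. One ring in, two open fragments out.

How high is the saddle point for this fragmentation?

Energies are electronic, at B3LYP-D3(BJ)/def2-SVP; the barrier is counted from the minimum at the reactant end of the path; each number in a solvent rests on single points at the gas-phase geometries and is set against the gas phase; 0.5 kcal/mol or less counts as about the same.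

In the calculation, the step has a barrier of 35.3 kcal/mol in the gas phase.

The saddle point in question lies between the intact ring and the two fragments.

For acetonitrile, the conductor-like model raises the barrier by 2.9 kcal/mol; SMD raises it by 4.1 kcal/mol.

For toluene, the conductor-like model raises the barrier by 1.5 kcal/mol; SMD raises it by 2.6 kcal/mol.

Of the two solvents in the conductor-like model, acetonitrile gives the higher barrier, by 1.4 kcal/mol.

The charges are IAO charges.

The labelled atoms are the ring atoms C4, C2, C7, C5 and O10 with the carbonyl oxygens O6 and O9, and at them O10-C5 and C5-C7 break, O10-C4 and C7-C2 rise to double bonds, C2-C4 drops to a single bond, C5-O6 is drawn triple in the product, and C7-O9 is drawn double on both sides.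

Signs aside, the labelled atoms bear about as much charge at the transition state as at the reactant end of the path.

Take 100 steps computed alike whose labelled atoms bear about as much charge, signs aside, at the transition state: acetonitrile in the conductor-like model lowers the barrier in 55 of them, leaves it about the same in 33 and raises it in 12; this step is among the 12 with the higher barrier; in SMD acetonitrile raises this step's barrier.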